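Question: for the step `c1c(C(C)C)c(cc(C)[c:9]1[O-:3])/N=C/c1ccc(C(C)(C)C)cc1.[CH3:7][Br:8]>>c1cc(ccc1C(C)(C)C)/C=N/c1c(c[c:9](c(c1)C)[O:3][CH3:7])C(C)C.[Br-:8]`, what is meant by the barrier, given that one saddle point can be quoted as several numbers?

Answer: O3-C7 forms and C7-Br8 breaks, with C7 the methyl carbon of the bromomethane and O3 the oxygen on ring atom C9 of the substrate. The ring also bears a methyl group next to C9, an isopropyl group and the imine nitrogen, and these stay as drawn on both sides. In the reactants the negative charge stands on O3, in the products on Br8. The change drawn is a halide displacement at carbon by an aryloxide.

Three questions are open. Which kind of energy does a quoted barrier belong to? Does the count begin at the two separated molecules or at the two partners in contact? How far apart do the resulting numbers lie?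

For all that comes, the scale is gas-phase electronic energy, from the isolated molecules, where nothing else is named. Behind coordinates and energies stands OrbMol v2, which is a neural network potential. In that setting the step has a 2.0 kcal/mol barrier, in electronic energy, above the separated molecules. The barrier rests on one starting conformer.

The next kind of energy here is free energy. The treatment of low modes after Grimme places each vibration's entropy between that of a harmonic oscillator and that of a free rotor, the softer the vibration, the closer to the rotor, while zero-point energy and enthalpy stay harmonic. Free energy (298 K, 1 atm, low modes after Grimme) instead of electronic energy raises the barrier from the separate molecules by 12.4 kcal/mol. This gives the step a 14.4 kcal/mol barrier, in free energy, above the separated molecules.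

Now the zero of the count. Beside the separate molecules, the two partners offer a second reference: the minimum that they form in contact. Counting from the partners' complex instead of the separated molecules adds 9.0 kcal/mol to the electronic barrier. The step then shows an 11.0 kcal/mol barrier, in electronic energy, above the complex of both partners. In free energy, the same reference gives a 13.0 kcal/mol barrier, in free energy, above the partners' complex. The potential imitates ωB97M-V in def2-TZVPD.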